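`Cl[C:5]#[N+:2][O-:8].COC(=O)[C:7]#[C:4]C(C)(C)C`

Read off the drawn structures, the carbon C5 of the nitrile oxide carries a chlorine atom, the alkyne carbon C7 carries a methyl ester group through its carbonyl carbon, and the alkyne carbon C4 carries a tert-butyl group through its quaternary carbon: `Cl[C:5]#[N+:2][O-:8].COC(=O)[C:7]#[C:4]C(C)(C)C>>COC(=O)[c:7]1[c:5](Cl)[n:2][o:8][c:4]1C(C)(C)C`. As drawn, from left to right, this step is a 1,3-dipolar cycloaddition of a nitrile oxide to an alkyne.

The nitrile oxide is a short chain: chlorine on C5, a triple bond C5-N2, and the terminal oxygen O8 on N2. Its formal charges stand on N2, which is positive, and on O8, which is negative. N2 bears no group beyond its neighbours C5 and O8. In the alkyne, the triple bond runs between C7 and C4. Neither of these carbons bears a hydrogen, and each has one substituent. Next to C7 stands the carbonyl group of the ester, with its methoxy group one atom further out. Next to C4 stands the quaternary carbon with its three methyl groups.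

Two bonds form in this step. C5-C7 forms between the carbon bearing chlorine and the carbon bearing the ester group. O8-C4 forms between the terminal oxygen and the carbon bearing the tert-butyl group. No bond is drawn as broken. In an alternating drawing of the product ring, C5-N2 goes from a triple bond to a double bond, and C7-C4 does the same. N2 and O8 stay joined, and the formal charges are gone from the product as drawn. The product is an isoxazole, and its ring runs through C7, C5, N2, O8 and C4 in that order. Three neighbouring ring carbons carry the groups they brought with them: the chlorine atom on C5, the ester group on C7 and the tert-butyl group on C4. N2 and O8 stand in the ring with no substituent. At the saddle point, the reacting atoms form a ring of five atoms.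

Energies are electronic, at B3LYP-D3(BJ)/def2-SVP in the gas phase, counted from the complex of the two partners; how far a bond has come means the share made of its change in Wiberg bond order between the path's two ends. 12.0 kcal/mol is the barrier, -86.3 kcal/mol the reaction energy. At the saddle point C5-C7 measures 2.30 Å (bond order 0.21) and O8-C4 measures 2.42 Å (bond order 0.17). On the mean the two forming bonds have come 15% of their way at the saddle point; the 118 steps of its class computed alike show a median of 18%, eight of ten between 16% and 20%: this step lies at the lower edge of that span, within a point of its end. Up to a reaction energy of -76.2 kcal/mol, their median, these steps make up the more downhill half, with saddle points at a median of 17%; the other half at 19%: in this class the bonds have come less far at the saddle points of the more downhill steps; this step is of the more downhill half. Beside two other classes computed alike, from the most downhill on, each with its median reaction energy and the median of how far the bonds have come at its saddle points: this step's own class, 118 steps: -76.2 kcal/mol, 18%; 32 steps of the kind a cycloreversion of a primary ozonide to a carbonyl oxide and a carbonyl compound: -10.1 kcal/mol, 54%; 409 steps of the kind a retro-hetero-Diels-Alder loss of carbon dioxide from a 3,6-dihydro-2-pyranone to a diene: -0.4 kcal/mol, 53%. Within 2 points of the median of this step's class: there lie eight of ten or more of its steps, and so much a next step of the class has to allow for; less far the more downhill that next step is.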